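Around the reacting atoms of `C/[N:6]=[C:1](\C)[O:3][c:5]1ccc(OC(F)(F)F)cc1>>C[N:6]([C:1](C)=[O:3])[c:5]1ccc(OC(F)(F)F)cc1` the drawn structures place a methyl group on N6, a methyl group on C1 and a substituted aryl ring on O3. As drawn, from left to right, this step is a Chapman rearrangement. The reactant is an aryl imidate. C1 carries three substituents in the drawing: the methyl group, O3 through a single bond and N6 through a double bond. N6 bears its methyl group and C1, and it has no hydrogen. O3 is a bridging oxygen, joined to C1 on one side and to the ring carbon C5 on the other. The aryl ring is a benzene ring with six carbons. Its sole substituent beyond the bridging oxygen is a trifluoromethoxy group, and that group stands para to C5. The two ring carbons beside C5 each carry hydrogen. The oxygen of the trifluoromethoxy group carries no label, and none of the changing bonds touches it or the three fluorines. Reactant and product have the same atoms, so the step is an isomerisation of one molecule, with no partner and no atom gained or lost. Four bonds change between the labelled atoms. C5-O3 breaks, C5-N6 forms, and the aryl ring passes from oxygen to nitrogen through its ipso carbon C5. In the same step O3-C1 rises to a double bond and C1-N6 drops to a single bond. The product is a tertiary amide: C1 now bears a carbonyl oxygen, O3, and N6 bears three carbons, namely C1, C5 and its methyl carbon. Electronic energies in the gas phase, barriers from the reactant at its lowest located minimum; both levels on geometries from B3LYP-D3(BJ)/def2-SVP. Between B3LYP/def2-SVP and B3LYP-D3(BJ)/def2-SVP this step's barrier moves by -0.2 kcal/mol: from 39.9 kcal/mol to 39.7 kcal/mol. The 102 steps of its class computed alike show -0.3 kcal/mol in the median for that change, eight of ten between -1.2 kcal/mol and +0.2 kcal/mol: this step lies inside that span. Between B3LYP/def2-SVP and B3LYP-D3(BJ)/def2-SVP the class's median move is small, -0.3 kcal/mol: on a next step of this class computed alike it is the allowance that counts: 0.9 kcal/mol around the barrier at B3LYP/def2-SVP with the median added, as in eight of ten or more of these steps. On this step itself 39.9 kcal/mol with the median added gives 39.6 kcal/mol, 0.1 kcal/mol from the 39.7 kcal/mol at B3LYP-D3(BJ)/def2-SVP: within that allowance.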